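`C[C@@H:3]1[C:4](=O)[CH:7]=[C:9]1c1c(F)c(F)c(F)c(F)c1F>>C/[CH:3]=[C:9](/c1c(F)c(F)c(F)c(F)c1F)[CH:7]=[C:4]=O`

`C[C@@H:3]1[C:4](=O)[CH:7]=[C:9]1C1CCCC1>>C/[CH:3]=[C:9](/C1CCCC1)[CH:7]=[C:4]=O`

Read from left to right, both reactions drawn here are of one class: each is an electrocyclic ring opening of a cyclobutenone to a vinylketene.

Same in both: a four-membered ring holding a ketone and one ring double bond. Its atoms are C3, C4, C7 and C9. C3 is a stereocentre with a methyl group and one hydrogen, C4 is the ketone carbon, and C7 carries one hydrogen and is double-bonded to C9.

The bond changes are the same in both, too. One bond breaks, C4-C3, and no bond forms between atoms that were unbonded, so the ring opens to a chain. C9-C3 rises to a double bond. C7-C9 drops to a single bond. C4-C7 rises to a double bond, and C4 ends up double-bonded to both C7 and its oxygen.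

The one group changed is the group on C9. The pentafluorophenyl member has a benzene ring there, with fluorine on five ring carbons and the sixth ring carbon as the point of attachment. The cyclopentyl member has a saturated five-membered carbon ring there, attached through one ring carbon. C9 is not an end of the breaking bond. It stands next to C3, which is an end of that bond, and the changed group is attached directly to C9.

Each product is an open chain: a methyl-bearing C3 double-bonded to C9, which holds the changed group and is singly bonded to C7, then C7 double-bonded to C4, and C4 double-bonded to oxygen.

Both members' barriers are counted from the reactant at its lowest located minimum; which barrier is the lower is said only for gaps over 1.0 kcal/mol; the kind of energy and the level stay the same throughout: electronic energy, at B3LYP-D3(BJ)/def2-SVP; the geometries come from the gas phase for both media.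

The pentafluorophenyl member's barrier stands at 30.7 kcal/mol and the cyclopentyl member's at 29.6 kcal/mol in the gas phase: the cyclopentyl member has the lower one, by 1.1 kcal/mol.

In a conductor-like polarizable continuum model of toluene the calculation gives 31.7 kcal/mol for the pentafluorophenyl member and 30.8 kcal/mol for the cyclopentyl member; at 0.9 kcal/mol apart the two are too close to call.

Set against the gas phase, the conductor-like model of toluene moves the pentafluorophenyl member's barrier by +1.0 kcal/mol and the cyclopentyl member's by +1.2 kcal/mol; the cyclopentyl member's barrier less the pentafluorophenyl member's makes a gap of -1.1 kcal/mol before the change and of -0.9 kcal/mol after, a move of 0.2 kcal/mol.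

Over 350 counted pairs, made of 307 reactions of this class, by size, the median move is 0.8 kcal/mol for a barrier and 0.2 kcal/mol for a gap, and eight gaps of ten move by 0.4 kcal/mol or less; counted over the 237 pairs whose gap is called in the gas phase: the same order in the conductor-like model of toluene in 224, the other order in none, too close to call in 13; this pair is among those counted.

For a further pair of this class, the gap in the conductor-like model of toluene is usually found within 0.4 kcal/mol of the gap in the gas phase; a barrier by itself moves by 0.8 kcal/mol in the median, at least twice as far as a gap (0.2 kcal/mol); what is counted is how the change of medium carries through a pair, not the error of the continuum model.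

Worked on this pair: a move of 0.2 kcal/mol, within the 0.4 kcal/mol that eight of ten keep; the order of the two is called in the gas phase and too close to call in the conductor-like model of toluene.

How often such an estimate holds was counted on some computed cases of the class; for further cases it may hold less often.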